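Start with the drawing, and with the groups on the reacting atoms: `CC(=O)[C:1]#[N+:3][O-:9].CCN(C)[C:5]#[N:2]>>CCN(C)[c:5]1[o:9][n:3][c:1](C(C)=O)[n:2]1`. Take the left-hand partner first. C1 carries an acetyl group, and the carbonyl carbon of that group stands right next to C1. C1 is triply bonded to N3, and N3 is joined to O9. N3 has the formal positive charge and O9 the formal negative charge. Now the second partner. C5 carries an amino nitrogen, and that nitrogen has an ethyl group and a methyl group on it. C5 is triply bonded to N2, and N2 bears nothing else.

The right-hand side shows a five-membered ring. Walk round it and you meet C5, O9, N3, C1 and N2, and then C5 again. The acetyl group stays on C1, and the amino nitrogen stays on C5. Two bonds form, C1-N2 and O9-C5.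

The step drawn here, read from left to right, is a 1,3-dipolar cycloaddition of a nitrile oxide to a nitrile.

Two things are open now: the place of the transition state on the path, and the order in which the two new bonds arrive. Fix the conventions next. The bond orders are of Wiberg's kind, in the IAO basis and the charges are IAO charges. What follows is electronic energy at B3LYP-D3(BJ)/def2-SVP in the gas phase wherever nothing else is named, with each barrier counted from the complex of the two partners.

Now walk the path from the reactant end. The path runs in one stage. Where does the transition state lie? The transition state lies at 25% of the stretch of the path in which the bonds change. The climb to it comes out as a barrier of 16.4 kcal/mol in electronic energy above the complex of the two partners at B3LYP-D3(BJ)/def2-SVP in the gas phase. Beside it stands a barrier of 18.9 kcal/mol in electronic energy above the complex of the two partners at ωB97M-V/def2-TZVP//B3LYP-D3(BJ)/def2-SVP in the gas phase. How far have the two forming bonds come at that point? The two forming bonds have made 19% of their change in bond order at the transition state, on average: by that measure (under 40% early, over 60% late) it is early; where it lies on the way, in per cent of the stretch, is another measure.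

And do the two bonds change together or one after the other? Along the path C1-N2 changes before O9-C5. Where does each of them reach half of its change? C1-N2 reaches half of its change at 40% of the stretch of the path in which the bonds change, and O9-C5 reaches half of its change at 69% of that stretch.

Now keep your eye on the atoms C1 and N2, then on O9 and C5, as the path moves on. 51% into the stretch of the path in which the bonds change, the electronic energy at B3LYP-D3(BJ)/def2-SVP in the gas phase stands at 3.1 kcal/mol above the complex of the two partners; C1-N2 is 1.60 Å long (bond order 0.84), O9-C5 is 2.21 Å long (0.36). Stay with O9 and C5 for the next look. 98% into that stretch the energy stands at -41.2 kcal/mol; C1-N2 is 1.39 Å long (bond order 1.19), O9-C5 is 1.47 Å long (0.99). At 98% of that stretch the path is not yet at its end: the energy there lies 11.3 kcal/mol above the minimum at the product end of the path. Over the whole path, the calculation gives a reaction energy of -52.5 kcal/mol in electronic energy between the minima at the two ends of the path at B3LYP-D3(BJ)/def2-SVP in the gas phase.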